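The forecaster had the drawn structures, the bonds that change, the level, the medium and what was asked, and it had no number from the calculation. The step as drawn is `FC(CO[C@@]([O-:10])([NH2+:9]CCC)c1c(Cl)ccc(NC=C2C(OC(C)(OC2=O)C)=O)c1)(F)F.c1ccc[c:8]([nH:7]1)=[O:6]>>c1(Cl)c([C@@](OCC(F)(F)F)([NH:9]CCC)[OH:10])cc(cc1)NC=C1C(OC(C)(C)OC1=O)=O.c1ccc[n:7][c:8]1[OH:6]`. As drawn, the step is a proton relay by way of 2-pyridone that turns a zwitterionic tetrahedral adduct into the neutral form.

Reading the left side, N9 carries a formal plus charge and O10 a formal minus charge, and both sit on one carbon. That carbon also holds the trifluoroethoxy group and the chloroaryl ring. In the pyridone, H7 sits on N7 and O6 is double-bonded to C8. Bonds N9-H9 and N7-H7 break, while O10-H7 and H9-O6 form. Neither product carries a formal charge.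

The forecaster pictured the pyridone as a shuttle that would work on both charged centres at once. It reasoned that the reactant would be very high in energy in the gas phase because nothing would stabilise the separated charges. The forecaster judged the alkoxide a very strong base and the ammonium a strong acid. It thought the trifluoroethoxy group and the chloroaryl ring would make the alkoxide only somewhat less basic. Neutralising the charges should release a great deal of energy, so the transition state should come early and sit close to the reactant. The barrier should then be only the cost of tightening the contacts and moving light protons over short distances, and zero-point and thermal effects should shrink it further.

The two stretched bonds were expected to differ. The forecaster reasoned that the alkoxide would be the strongest driving force and that H7 should have moved the greater distance at the saddle point. So N7-H7 should be well elongated there, and N9-H9 should be only moderately stretched. It thought that O6 would pull on H9 only once the ring took on pyridonate character.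

Behind both geometries and energies stands a neural network potential named OrbMol v2. Values are gas-phase free energy (1 atm, 298 K, low modes after Grimme), counted from the reactant-side minimum; at the start of the path the molecules lie together as one complex.

The calculation gives the step a 1.4 kcal/mol barrier. The blind forecast of 2.0 kcal/mol for the barrier lies 0.6 kcal/mol over the calculated value. A single arrangement and conformer of the partners was followed, and a lower one is not ruled out.

Now the geometry, beginning with the two bonds that form. At the saddle point, O10-H7 at the saddle point, 1.15 Å, is shorter than H9-O6, 1.42 Å. For comparison, the optimised product structures have an O10-H7 distance of 0.99 Å at the path's end and H9-O6 measuring 1.00 Å in the path's last minimum.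

GFN2-xTB provided the bond orders, of Wiberg's kind. The saddle point has O10-H7 with a bond order of 0.50 at the saddle and H9-O6 with a bond order of 0.24. The two bonds that break show N9-H9 with a bond order of 0.64 and N7-H7 with a bond order of 0.37. In the pyridone, the carbon-oxygen bond appears as O6-C8 with a bond order of 1.36.

The stretching of the breaking bonds is the remaining question. On the side of N9, the optimised structures have N9-H9 measuring 1.05 Å in the path's first minimum and N9-H9 measuring 1.13 Å in the transition state. The guess of 1.15 Å for N9-H9 is 0.02 Å longer than the calculated value.

The pyridone side has N7-H7 at 1.05 Å in the path's first minimum and N7-H7 measuring 1.34 Å at the saddle. The forecast of 1.35 Å for N7-H7 is 0.01 Å longer than the calculated value. The potential approximates ωB97M-V with def2-TZVPD. The energy of the saddle point was lowered by three tenths of a kcal/mol, a correction fitted to DFT on steps of this kind.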